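`COC(=O)[N-:5][N+:3](C)=[CH2:9].c1ccc([C:4]#[CH:8])nc1`

Look at two bonds, C9-C8 and N5-C4, and find their atoms in the reaction as drawn: `COC(=O)[N-:5][N+:3](C)=[CH2:9].c1ccc([C:4]#[CH:8])nc1>>COC(=O)[N:5]1[N:3](C)[CH2:9][CH:8]=[C:4]1c1ccccn1`. The step drawn here, read from left to right, is a 1,3-dipolar cycloaddition of an azomethine imine to an alkyne.

What stands on the left? The first molecule, `COC(=O)[N-:5][N+:3](C)=[CH2:9]`, has N3 at its centre with a formal positive charge. N3 bears a methyl group and is double-bonded to C9, a methylene end. Its other neighbour, N5, holds the formal negative charge and bears a methoxycarbonyl group. The second molecule, `c1ccc([C:4]#[CH:8])nc1`, is a pyridine ring with an ethynyl group on the ring carbon next to the ring nitrogen. In that group, C4 is the alkyne carbon bonded to the pyridine ring, and C8 is the other alkyne carbon, with one hydrogen.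

And on the right? The product, `COC(=O)[N:5]1[N:3](C)[CH2:9][CH:8]=[C:4]1c1ccccn1`, has a five-membered ring in addition to the pyridine ring. Start at N5 and you meet N3, C9, C8 and C4 in turn, and C4 is bonded back to N5.

Which bonds are new? C9-C8 forms between the methylene carbon and the alkyne carbon with the hydrogen. N5-C4 forms between the nitrogen that held the negative charge and the alkyne carbon on the pyridine ring. No bond breaks as drawn. C9-N3 drops to a single bond, and C8-C4, drawn triple on the left, is drawn double on the right.

What do the reacting atoms bear in the product? C4 bears the pyridine ring, and C8 and C9 bear hydrogen alone. The product has no formal charges.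

One set of geometries, optimised at B3LYP-D3(BJ)/def2-SVP, serves both levels; all energies are electronic energies in the gas phase; by reaction energy is meant the difference between the separate, relaxed molecules of the two sides. At M06-2X/def2-TZVP this step's reaction energy is -64.0 kcal/mol; at ωB97M-V/def2-TZVP it is -68.0 kcal/mol; the shift is -4.0 kcal/mol. In this class, with 137 steps counted, shifts run from -4.0 kcal/mol to -2.5 kcal/mol in eight cases of ten, with a median of -3.2 kcal/mol; this step, one of those counted, lies at the lower end of that span. On a further step of the class, the estimate of the reaction energy at ωB97M-V/def2-TZVP is the value at M06-2X/def2-TZVP less 3.2 kcal/mol, usually to within 0.8 kcal/mol, as far as that span reaches from the median; the margin tells how well the one level can stand in for the other in this class, not how accurate either is. This step by the rule: -64.0 kcal/mol less 3.2 kcal/mol comes to -67.2 kcal/mol; at ωB97M-V/def2-TZVP the calculation gives -68.0 kcal/mol; 0.8 kcal/mol apart, inside the margin.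

How often such an estimate holds was counted on some computed cases of the class; for further cases it may hold less often.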